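The ring in which the bonds change has five atoms, and they can be read off the reaction as drawn: `FC(F)(F)[C:6]#[N+:4][O-:3].COc1ccc(C[C:9]#[CH:1])cc1>>COc1ccc(C[c:9]2[c:6](C(F)(F)F)[n:4][o:3][cH:1]2)cc1`. C6, N4 and O3 belong to the molecule with the trifluoromethyl group, which stands on C6, and N4 lies between C6 and O3. C9 and C1 are the two carbons of the triple bond in the partner: C1 bears a hydrogen, and C9 bears the methylene link to the methoxyphenyl ring. Two bonds form, C6-C9 and O3-C1, and they close the five atoms into the product ring. As drawn, from left to right, this step is a 1,3-dipolar cycloaddition of a nitrile oxide to an alkyne.

One saddle point lies on this path, yet what does "the barrier" of that saddle point mean? Which kind of energy is meant, and counted from where? How far does the number move from one kind to the next? The terms have to be fixed before any value means anything: the level is ωB97M-V/def2-TZVP//B3LYP-D3(BJ)/def2-SVP in the gas phase and the energies are given in electronic energy, unless something else is named; a barrier is counted from the separated molecules.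

For the saddle point itself, the calculation finds a barrier of 12.2 kcal/mol in electronic energy above the separated molecules at ωB97M-V/def2-TZVP//B3LYP-D3(BJ)/def2-SVP in the gas phase. Does the zero-point energy matter? With it included, the step has a barrier of 12.9 kcal/mol in electronic energy with zero-point energy above the separated molecules at ωB97M-V/def2-TZVP//B3LYP-D3(BJ)/def2-SVP in the gas phase. Seen as a shift, going from electronic energy to electronic energy with zero-point energy at B3LYP-D3(BJ)/def2-SVP in the gas phase moves the barrier, counted from the separated molecules, by 0.7 kcal/mol, which counts as about the same. And the enthalpy? Here the step shows a barrier of 12.4 kcal/mol in enthalpy above the separated molecules at ωB97M-V/def2-TZVP//B3LYP-D3(BJ)/def2-SVP in the gas phase. As a shift, going from electronic energy to enthalpy at B3LYP-D3(BJ)/def2-SVP in the gas phase moves the barrier, counted from the separated molecules, by 0.2 kcal/mol, which counts as about the same.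

The free energy of activation is the difference in Gibbs free energy between the transition state and the separated reactants, the quantity that enters the rate of the step. What does the calculation bring for it? The harmonic treatment yields a barrier of 27.8 kcal/mol in free energy (harmonic, 1 atm) above the separated molecules at ωB97M-V/def2-TZVP//B3LYP-D3(BJ)/def2-SVP in the gas phase. As a shift, going from electronic energy to free energy (harmonic, 1 atm) at B3LYP-D3(BJ)/def2-SVP in the gas phase raises the barrier, counted from the separated molecules, by 15.6 kcal/mol.

The low modes need checking next, and treating them differently brings a barrier of 27.8 kcal/mol in free energy (low modes after Grimme, 1 atm) above the separated molecules at ωB97M-V/def2-TZVP//B3LYP-D3(BJ)/def2-SVP in the gas phase. Its shift reads the same way: going from electronic energy to free energy (low modes after Grimme, 1 atm) at B3LYP-D3(BJ)/def2-SVP in the gas phase raises the barrier, counted from the separated molecules, by 15.6 kcal/mol.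

What of the standard state? On the harmonic treatment, the step now has a barrier of 25.9 kcal/mol in free energy (harmonic, 1 M) above the separated molecules at ωB97M-V/def2-TZVP//B3LYP-D3(BJ)/def2-SVP in the gas phase. Here, going from electronic energy to free energy (harmonic, 1 M) at B3LYP-D3(BJ)/def2-SVP in the gas phase raises the barrier, counted from the separated molecules, by 13.7 kcal/mol. With the low modes after Grimme, the step has a barrier of 25.9 kcal/mol in free energy (low modes after Grimme, 1 M) above the separated molecules at ωB97M-V/def2-TZVP//B3LYP-D3(BJ)/def2-SVP in the gas phase. For that last kind, going from electronic energy to free energy (low modes after Grimme, 1 M) at B3LYP-D3(BJ)/def2-SVP in the gas phase raises the barrier, counted from the separated molecules, by 13.7 kcal/mol.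

Where does the step lead? The path has a reaction energy in electronic energy between the minima at the two ends of the path at B3LYP-D3(BJ)/def2-SVP in the gas phase that comes to -79.1 kcal/mol. It also has a reaction energy in electronic energy between the minima at the two ends of the path at ωB97M-V/def2-TZVP//B3LYP-D3(BJ)/def2-SVP in the gas phase that comes to -84.2 kcal/mol.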